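`C=C/[CH:1]=[C:8](CC)\[CH:5]=[CH:4]/[CH3:3]>>C=C[CH2:1]/[C:8](CC)=[CH:5]\[CH:4]=[CH2:3]`

`C=C/[CH:1]=[C:8](c1ccc(O)cc1)\[CH:5]=[CH:4]/[CH3:3]>>C=C[CH2:1]/[C:8](c1ccc(O)cc1)=[CH:5]\[CH:4]=[CH2:3]`

Each of the two reactions drawn here, read from left to right, is a [1,5]-sigmatropic hydrogen shift.

The ethyl member and the 4-hydroxyphenyl member differ in one group, the one on C8. The ethyl member carries a two-carbon chain there; the 4-hydroxyphenyl member carries a benzene ring joined to C8, with a hydroxyl group on the para carbon of that ring. The rest of each reactant is the same open chain of seven carbons with three double bonds: a vinyl group on C1, then the double bond between C1 and C8, then the double bond between C5 and C4, and a methyl carbon, C3, at the other end. In both reactions H3 shifts from C3 to C1: the H3-C3 bond breaks and the H3-C1 bond forms. Along the atoms between them, C8-C1 drops to a single bond, C5-C8 rises to a double bond, C4-C5 drops to a single bond and C3-C4 rises to a double bond. The changed group therefore sits on an atom of this chain, directly bonded to C1 and three bonds from C3. Each product keeps that group on C8, has a methylene at C1 between the vinyl group and C8, and ends in a terminal methylene at C3.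

Both members' barriers are counted from the reactant at its lowest located minimum; the energies at both levels rest on the geometries optimised at B3LYP-D3(BJ)/def2-SVP; two barriers that lie 1.0 kcal/mol or less apart count as too close to call; the barriers are told in electronic energy, in the gas phase.

The barriers at B3LYP-D3(BJ)/def2-SVP are 37.6 kcal/mol for the ethyl member and 37.1 kcal/mol for the 4-hydroxyphenyl member; at 0.5 kcal/mol apart the two are too close to call.

At ωB97M-V/def2-TZVP one finds a barrier of 41.3 kcal/mol for the ethyl member and of 40.1 kcal/mol for the 4-hydroxyphenyl member; the 4-hydroxyphenyl member's is the lower by 1.2 kcal/mol.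

Between B3LYP-D3(BJ)/def2-SVP and ωB97M-V/def2-TZVP the two barriers move by +3.7 kcal/mol (the ethyl member) and +3.0 kcal/mol (the 4-hydroxyphenyl member); the gap, the 4-hydroxyphenyl member's barrier less the ethyl member's, goes from -0.5 kcal/mol to -1.2 kcal/mol: a move of 0.7 kcal/mol.

Taking the counted pairs of the class together, 146 pairs of 105 reactions, 2.5 kcal/mol is the median size of a barrier's move and 0.6 kcal/mol that of a gap's; eight of ten gaps move by 0.9 kcal/mol or less; among the 58 pairs with a called gap at B3LYP-D3(BJ)/def2-SVP the order is the same at ωB97M-V/def2-TZVP for 43, the other way round for none and too close to call for 15; this pair is among those counted.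

With a further pair of the class in view, what the gap is at B3LYP-D3(BJ)/def2-SVP serves as the estimate at ωB97M-V/def2-TZVP, and 0.9 kcal/mol is what eight of ten keep within; against a gap's 0.6 kcal/mol, a barrier's own median move is 2.5 kcal/mol: twice as much or more; these numbers are on the change of level alone, not on how true either level is.

The gap of this pair moves by 0.7 kcal/mol, which lies within the 0.9 kcal/mol of eight in ten; at B3LYP-D3(BJ)/def2-SVP the two are too close to call; at ωB97M-V/def2-TZVP the 4-hydroxyphenyl member has the lower barrier.

How often such an estimate holds was counted on some computed cases of the class; for further cases it may hold less often.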